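`O[CH:4]=[O:6].C=[C:7]=[C:8](C)C`

Four atoms make up the ring in which the bonds change at the saddle point, C4, O6, C7 and C8, and the reaction as drawn is `O[CH:4]=[O:6].C=[C:7]=[C:8](C)C>>C=[C:7]1[O:6][CH:4](O)[C:8]1(C)C`. A class here gathers steps in which the same bonds change; in this step a carbon-carbon bond forms, a carbon-oxygen bond forms, a carbon-carbon double bond becomes a single bond and a carbon-oxygen double bond becomes a single bond; its fellow members are steps that start from two molecules, from a public data set, recomputed here. The class takes in which changing bonds share an atom and leaves out all else in a structure; in size the members go up to 10 non-hydrogen atoms.

Now the partners, for my own later reference. One is formic acid, `[O:6]=[CH:4]O`. Its carbon, C4, carries a hydrogen, a hydroxyl group and the doubly bonded oxygen O6. The other is an allene, `C=[C:7]=[C:8](C)C`, a chain of three carbons joined by two double bonds. C7 is the middle carbon of that chain, with a double bond to a methylene end on one side and a double bond to C8 on the other. C8 carries two methyl groups.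

Four bonds change. C8-C4 forms, joining the acid carbon to the dimethyl end of the allene. C7-O6 forms, joining the middle carbon of the allene to the doubly bonded oxygen of the acid. C8-C7 drops to a single bond, and C4-O6 drops to a single bond.

The product, `C=[C:7]1[O:6][CH:4](O)[C:8]1(C)C`, is an oxetane, with a new ring of four atoms: one oxygen and three carbons. In it O6 bears two carbons, C4 keeps a hydrogen and the hydroxyl group beside its two ring bonds, C8 has its two methyl groups, and C7 has the methylene end.

Both barriers count from the separated molecules, at B3LYP-D3(BJ)/def2-SVP, with geometries and harmonic frequencies of that level, as ideal gases at 298.15 K and 1 atm each; in this class two molecules meet at the saddle point. The Gibbs free energy of activation is the electronic barrier plus the changes in zero-point energy and thermal enthalpy, plus the entropy term, which is minus the temperature times the change in entropy. In free energy the barrier of this step reads 63.8 kcal/mol, in electronic energy 51.3 kcal/mol: they differ by the correction, +12.5 kcal/mol. At the saddle point the two partners travel and tumble as one body; the free motion that is lost shows in the entropy term, +12.7 kcal/mol by itself. 181 of this class's steps give a median correction of +13.7 kcal/mol; their middle four fifths span +12.1 kcal/mol to +15.3 kcal/mol; the step told here lies inside that range. A margin of 1.6 kcal/mol around the electronic barrier plus 13.7 kcal/mol took in at least four in five of these steps: keep it for a further step. For this step the sum is 65.0 kcal/mol, the computed barrier 63.8 kcal/mol: a gap of 1.2 kcal/mol, inside the margin.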